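What could the forecaster see, and what could it not? It saw the structures, the bonds that change, the level and the medium; it saw no number from the calculation. The step on the page is `C[CH:1](C)[S:5][S@@:7](C#N)=[O:6]>>C[C:1](C)=[S:5].N#C[S:7][OH:6]`. The step drawn here, read from left to right, is a syn elimination of a thiosulfinate over five centres, giving a thiocarbonyl compound and a sulfenic acid.

What can be read from the drawing alone? On the left, C1 carries two methyl groups and H1, and it is joined to S5. S5 is joined to S7, which bears the cyano group and O6. On the right, the former H1 sits on O6, and C1 and S5 share a double bond. So H1-O6 forms, H1-C1 breaks and S5-S7 breaks, while C1-S5 rises to a double bond and S7-O6 drops to a single bond. C1, H1, O6, S7 and S5 make up the ring of five atoms at the transition state.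

The forecaster reasoned that breaking the weak S5-S7 bond would cost relatively little. It argued that the cyano group on S7 would lower the basicity of O6 and make the proton transfer less willing. It judged that the new carbon-sulfur double bond would offer less driving force than an alkene-forming elimination. It reasoned that the two methyl groups should help by stabilizing developing positive character at C1. The forecaster weighed these points and concluded what the barrier should be. H1 should stand roughly midway between C1 and O6. The S5-S7 bond should stretch well beyond its normal length, and its cleavage should stay incomplete. The forecaster pictured both bond changes developed to a like degree, and it concluded that the transition state would be central.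

Is there one saddle point between the two sides? The transition state shows a single imaginary frequency of 869i cm-1, and the path runs in one stage.

How high is the climb? The level is ωB97M-V/def2-TZVP//B3LYP-D3(BJ)/def2-SVP in the gas phase, the energies are given in electronic energy and a barrier is counted from the reactant at its lowest located minimum, unless something else is named. The calculation gives a barrier of 27.8 kcal/mol at ωB97M-V/def2-TZVP//B3LYP-D3(BJ)/def2-SVP in the gas phase, in electronic energy, above the reactant at its lowest located minimum. The blind forecast of 32.0 kcal/mol for the barrier in electronic energy above the reactant at its lowest located minimum at ωB97M-V/def2-TZVP//B3LYP-D3(BJ)/def2-SVP in the gas phase lies 4.2 kcal/mol over the calculated value. The step as a whole comes to a 7.6 kcal/mol reaction energy at ωB97M-V/def2-TZVP//B3LYP-D3(BJ)/def2-SVP in the gas phase, in electronic energy, between the separate, relaxed molecules of the two sides.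

Where does the hydrogen stand at the top? The bond to carbon offers an H1-C1 distance of 1.10 Å at the reactant end of the path and an H1-C1 distance of 1.29 Å at the transition state. On the oxygen side, the optimised structures have an H1-O6 distance of 1.00 Å at the product end of the path and an H1-O6 distance of 1.31 Å at the transition state. The forecast of 1.30 Å for H1-O6 is 0.01 Å shorter than the calculated value and counts as a hit.

And the sulfur-sulfur bond? The path offers an S5-S7 distance of 2.18 Å at the reactant end of the path and an S5-S7 distance of 2.62 Å at the transition state. The forecast of 2.60 Å for S5-S7 is 0.02 Å shorter than the calculated value and counts as a hit. The torsion in the ring comes to an angle H1-C1-S5-S7 of -2° at the transition state.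

What moves in the imaginary mode? H1-O6 makes up 52% of the stretching of the three forming and breaking bonds in the imaginary mode, and H1-C1 makes up 48% of the stretching of the three forming and breaking bonds in the imaginary mode. For the sulfur-sulfur bond, S5-S7 makes up 0% of the stretching of the three forming and breaking bonds in the imaginary mode.

A length is one measure of a bond, and bond order is another. By bond order is meant the Wiberg bond order in the IAO basis, by charge the IAO charge, at B3LYP-D3(BJ)/def2-SVP. The transition state has a bond order of 0.38 for H1-O6 at the transition state and a bond order of 0.49 for H1-C1. Around the ring stand a bond order of 1.31 for C1-S5 and a bond order of 1.13 for S7-O6. In the calculation, the bond order of S5-S7 at the transition state, 0.37, is smaller than that of H1-C1, 0.49.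

How far has each bond come? H1-O6 has made 49% of its change in bond order at the transition state, H1-C1 has made 46% of its change in bond order, and S5-S7 has made 53% of its change in bond order. H1-O6 and H1-C1 are about equally far along at the transition state, and S5-S7 and H1-O6 are about equally far along at the transition state. The three forming and breaking bonds have made 49% of their change in bond order on average at the transition state.

Now the position of the transition state. The blind forecast that the transition state would be central holds: the transition state is central.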